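`C1CC(CC[S@H+:9][SiH2-:7])C1`

The bonds to be made and broken are Si7-H9 and S9-H9, in the reaction as drawn: `C1CC(CC[S@H+:9][SiH2-:7])C1>>C1CC(CC[S:9][SiH3:7])C1`. As drawn, from left to right, this step is a shift of a hydrogen from sulfur to silicon in the Lewis adduct of a silylene with a single thiol molecule, the second half of the insertion into the S-H bond, computed in the gas phase. The reactant is a neutral molecule carrying two formal charges, positive on S9 and negative on Si7. S9 bears three partners, namely Si7, H9 and a chain of two methylene groups, and its configuration is drawn as defined. Si7 bears S9 and two hydrogens of its own. The chain ends at a carbon of a saturated four-membered ring. S9-H9 breaks and Si7-H9 forms, and H9 passes from S9 to Si7. The product carries no formal charges: S9 has two partners, Si7 and the chain, and Si7 has three hydrogens, the former H9 among them. Nothing was optimised in a solvent model: the gas-phase geometries are kept, and the energy in such a model is computed on them as they are; every barrier here is an electronic energy at B3LYP-D3(BJ)/def2-SVP; barriers are heights above the reactant at its lowest located minimum. For this step the calculation gives a barrier of 15.5 kcal/mol in the gas phase and of 18.0 kcal/mol in a conductor-like polarizable continuum model of toluene, and the shift is +2.5 kcal/mol. Across the 141 steps counted in this class, eight of ten shifts lie from +1.5 kcal/mol to +2.4 kcal/mol, around a median of +2.0 kcal/mol; this step is one of the counted; it lies above that span. Turning to a further step of this class, add 2.0 kcal/mol to the value in the gas phase, and the result estimates that step's barrier in the conductor-like model of toluene; the margin on that is 0.5 kcal/mol, the span's greatest distance from the median; such a margin leaves the continuum model's own error aside. Carried out on this step, the rule gives 15.5 kcal/mol plus 2.0 kcal/mol, that is 17.5 kcal/mol; computed in the conductor-like model of toluene, the barrier is 18.0 kcal/mol, so that 0.5 kcal/mol lies between the two, inside the margin; without the 2.0 kcal/mol of the rule the gap is 2.5 kcal/mol; a step past the span's end nearer the median may still be inside the margin, which goes by the longer side.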